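`C[N+:2]([B-:7](F)(F)[CH2:3][C:1](c1cccc(C#N)c1)=[CH2:5])=[CH2:8]`

A: One group is exchanged. The aryl group on C1 is 3-cyanophenyl in `C=C(C[B-](F)(F)[N+](=C)C)c1cccc(C#N)c1` and 4-bromophenyl in `C=C(C[B-](F)(F)[N+](=C)C)c1ccc(Br)cc1`; the rest of the two molecules is identical.

B: Where does that group stand relative to the reacting atoms?

A: Draw the step for the 3-cyanophenyl member: `C[N+:2]([B-:7](F)(F)[CH2:3][C:1](c1cccc(C#N)c1)=[CH2:5])=[CH2:8]>>C[N:2]([B:7](F)F)[CH2:8][CH2:5][C:1](c1cccc(C#N)c1)=[CH2:3]`. The 4-bromophenyl member is drawn the same way. In the reactant, N2 carries the positive formal charge and B7 the negative one. C5-C8 forms and C3-B7 breaks. N2-C8 drops to a single bond, C1-C3 rises to a double bond, and C1-C5 drops to a single bond. C1 lies between C3 and C5, so the aryl group stands on an atom next to both ends of the change: C5 gains a bond and C3 loses one. It touches neither directly.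

B: Then there are two open questions. What does the exchange do to the barrier? And what do the two drawn bonds look like at the transition state of each member?

A: Take the barrier now. Unless something else is named, an energy here is an electronic energy at ωB97M-V/def2-TZVP on geometries from B3LYP-D3(BJ)/def2-SVP in the gas phase and a barrier is counted from the reactant at its lowest located minimum. Counted that way, going from the 3-cyanophenyl member to the 4-bromophenyl member lowers the barrier in electronic energy above the reactant at its lowest located minimum at ωB97M-V/def2-TZVP//B3LYP-D3(BJ)/def2-SVP in the gas phase by 1.4 kcal/mol, from 18.0 kcal/mol to 16.6 kcal/mol.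

B: And the saddle points? In both members the reacting atoms form a ring of six atoms there, a boat. Start with C5-C8, the new bond at one neighbour of C1. Then take C3-B7, the bond lost at the other neighbour. How long is each, and how far has each come?

A: A word on the measure of progress: the bond orders are of Wiberg's kind, in the IAO basis, at B3LYP-D3(BJ)/def2-SVP. For the two bonds, the two members are about the same in the C5-C8 distance, the C3-B7 distance, the mean share of their change in bond order that the two forming and breaking bonds have made and the synchronicity, all at the transition state.

B: Where on the path does the saddle point sit?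

A: The transition state is central in both members.

B: And where does the step end?

A: It ends at `[CH2:3]=[C:1]([CH2:5][CH2:8][N:2](C)[B:7](F)F)c1cccc(C#N)c1` and its 4-bromophenyl counterpart, with C5 and C8 joined and B7 bonded to N2 alone among the carbon chain's atoms. In the calculation, the reaction energy in electronic energy between the reactant and the product, each at its lowest located minimum at ωB97M-V/def2-TZVP//B3LYP-D3(BJ)/def2-SVP in the gas phase for the 3-cyanophenyl member, -23.8 kcal/mol, and that for the 4-bromophenyl member, -24.3 kcal/mol, are about the same.

B: What about the method that supplied the geometries?

A: With that method, the barrier in electronic energy above the reactant at its lowest located minimum at B3LYP-D3(BJ)/def2-SVP in the gas phase for the 4-bromophenyl member, 11.8 kcal/mol, is lower than that for the 3-cyanophenyl member, 13.6 kcal/mol.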